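`C[Si](C)(C)O[C:1]1=[C:8](C(F)(F)F)[O:5][C:10](=[O:3])[C:6]1=[O:2]`

The reactant holds a five-membered ring. Its atoms run C1, C8, O5, C10 and C6. C1 bears the trimethylsilyloxy group, C8 bears the trifluoromethyl group, and the two carry the ring double bond between them. O5 is the ring oxygen that links C8 to C10. C10 and C6 are neighbouring carbonyl carbons, with O3 on C10 and O2 on C6. The step as drawn is `C[Si](C)(C)O[C:1]1=[C:8](C(F)(F)F)[O:5][C:10](=[O:3])[C:6]1=[O:2]>>C[Si](C)(C)O[C:1]([C:8](C(F)(F)F)=[O:5])=[C:6]=[O:2].[C-:10]#[O+:3]`.

As drawn, from left to right, this step is a loss of carbon monoxide from a furan-2,3-dione to an alpha-oxoketene.

Two bonds break as drawn, O5-C10 and C10-C6, and C10 departs with O3 as carbon monoxide. In the drawn structures O5-C8 rises to a double bond, C1-C8 drops to a single bond, C6-C1 rises to a double bond and C10-O3 rises to a triple bond.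

From the structures one would expect O5-C10 to lengthen first. The forecaster reasoned that the electrons of C1-C8 would shift into a carbonyl at C8 as O5 let go of C10. The forecaster argued that breaking C10-C6 first would leave a fragment with nothing to absorb the charge. The forecaster concluded that this imbalance would give a path of two recognizable stages across a single saddle. The forecaster expected the silyloxy group on C1 to lower the cost of forming the ketene (probably wrongly, as oxygen substituents tend to destabilize ketenes) and the trifluoromethyl group to stabilize the new carbonyl at C8 (wrongly, as that group destabilizes an adjacent carbonyl), which on that reasoning should keep the barrier from being high. The forecaster judged that the product side would lie electronically close to the reactant, and that the transition state would be central.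

For the numbers that follow, the level is B3LYP-D3(BJ)/def2-SVP in the gas phase and the energies are given in electronic energy, unless something else is named; a barrier is counted from the minimum at the reactant end of the path. Bond orders enter next, and the bond orders are of Wiberg's kind, in the IAO basis.

Take the two ring bonds at C10: at 26% of the stretch of the path in which the bonds change the electronic energy at B3LYP-D3(BJ)/def2-SVP in the gas phase is 23.8 kcal/mol above the minimum at the reactant end of the path, with O5-C10 at 1.92 Å (bond order 0.42), C10-C6 at 1.68 Å (0.77).

Do these two bonds change one after the other? The blind forecast that O5-C10 would change before C10-C6 along the path holds: along the path C10-C6 lags behind O5-C10. O5-C10 is half changed at 20% of the stretch of the path in which the bonds change, and C10-C6 is half changed at 47% of that stretch.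

Where does the transition state lie? The transition state comes at 55% of that stretch. The blind forecast that the transition state would be central does not hold: judged by how far the bond changes have come at the transition state, 73% on average (under 40% early, over 60% late), the transition state is late; the per cent of the stretch says where it lies on the way, which is another measure.

Attention moves to the shape of the whole profile: the blind forecast that the path would run in two stages holds: the path runs in two stages through a single transition state, with no minimum between them.

How high does the path go? The calculation arrives at a barrier in electronic energy above the minimum at the reactant end of the path at ωB97M-V/def2-TZVP//B3LYP-D3(BJ)/def2-SVP in the gas phase that comes to 31.5 kcal/mol. Next to it stands a barrier in electronic energy above the minimum at the reactant end of the path at B3LYP-D3(BJ)/def2-SVP in the gas phase that comes to 32.1 kcal/mol. The blind forecast of 30.0 kcal/mol for the barrier in electronic energy above the minimum at the reactant end of the path at B3LYP-D3(BJ)/def2-SVP in the gas phase was 2.1 kcal/mol too low.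

Now the ring bonds at C10 once more, where the stretch closes: at 100% of the stretch of the path in which the bonds change the electronic energy at B3LYP-D3(BJ)/def2-SVP in the gas phase is 29.1 kcal/mol above the minimum at the reactant end of the path, with O5-C10 at 2.56 Å (bond order 0.06), C10-C6 at 2.70 Å (0.05).

At 100% of that stretch the path is not yet at its end: the energy there lies 5.0 kcal/mol above the minimum at the product end of the path. The step carries a reaction energy of 24.1 kcal/mol in electronic energy between the minima at the two ends of the path at B3LYP-D3(BJ)/def2-SVP in the gas phase. At this level the product side lies higher, relative to the reactant, than the forecaster expected.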